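The forecaster thought of the symmetry between the two sides before anything else. Those two sides, as drawn, for my own later reference: `CO[B:4](OC)[C@@H:1]1[CH:8]=[CH:2][C:6](C#N)=[CH:9]1>>CO[B:4](OC)[C@H:8]1[CH:1]=[CH:9][C:6](C#N)=[CH:2]1`

As drawn, from left to right, this step is a [1,5]-sigmatropic shift of a boryl group around a cyclopentadiene ring.

The two sides of this step are mirror images of one molecule, which a drawing without stereo marks does not show: the step is degenerate.

Reading the drawing first. The ring is five-membered. On the left, C1 carries the boron with its two methoxy groups, and C6 carries the cyano group. C1 and C8 are neighbours in the ring, and C6 is two bonds from each of them. B4-C1 breaks and B4-C8 forms. C8-C2 drops to a single bond and C6-C9 drops to a single bond. C1-C9 rises to a double bond and C2-C6 rises to a double bond.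

Now the forecaster's line of thought. The forecaster reasoned that the cyano group would keep the same relation to both ring carbons that trade the boron. It concluded that the two ends would match in energy. It reasoned that symmetry would put the saddle point midway, with boron bridging C1 and C8 equally. The forecaster concluded that the transition state would be central. Each carbon-boron contact should be stretched beyond a normal single bond and still be bonding. The forecaster judged that the barrier would depend on how well the empty boron p orbital could reach the ring pi system during the shift. It thought that the two methoxy groups would donate into that orbital and make boron a poorer electrophile. That should leave the bridged arrangement less stabilised than with alkyl groups on boron. The forecaster argued that the cyano group would draw density from the ring and weaken the donation from the diene to boron. Its distance from the migrating end should limit that second effect. Both effects were expected to push the barrier up.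

On to the calculation. The path runs in one stage. The saddle point carries a single imaginary frequency of 428i cm-1.

Lengths come next, beginning with the bond that breaks. The optimised reactant has B4-C1 measuring 1.61 Å at the reactant end of the path. The saddle point has B4-C1 measuring 1.83 Å at the transition state. The forecast of 1.88 Å for B4-C1 proved 0.05 Å too long, which counts as a hit.

Then the bond that forms. The optimised product has B4-C8 measuring 1.61 Å at the product end of the path. The saddle point has B4-C8 measuring 1.83 Å at the transition state. The forecast of 1.88 Å for B4-C8 proved 0.05 Å too long, which counts as a hit. B4-C8 at the transition state, 1.83 Å, and B4-C1, 1.83 Å, are about the same.

Note to self on conventions: the charges are IAO charges and the bond orders are of Wiberg's kind, in the IAO basis, at B3LYP-D3(BJ)/def2-SVP.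

The saddle point has B4-C8 with a bond order of 0.47 at the transition state and B4-C1 with a bond order of 0.47. Around the ring, the same structure has C1-C9 with a bond order of 1.34 and C8-C2 with a bond order of 1.34. The other ring pair is C2-C6 with a bond order of 1.37 and C6-C9 with a bond order of 1.37.

Charges on the two ring carbons, starting from the reactant end: the calculation has C1 with a charge of -0.27 e at the reactant end of the path and C8 with a charge of -0.14 e. The saddle point has C1 with a charge of -0.20 e at the transition state and C8 with a charge of -0.20 e. For boron, the pair is B4 with a charge of 0.51 e at the reactant end of the path and then B4 with a charge of 0.52 e at the transition state.

How far along is the saddle point? B4-C8 stands at 52% of its change in bond order, and B4-C1 stands at 48% of its change in bond order. The two forming and breaking bonds have made 50% of their change in bond order on average. The step shows a synchronicity of 0.97 at the transition state. Of the stretching of the two forming and breaking bonds in the imaginary mode, B4-C8 makes up 50%. Of the stretching of the two forming and breaking bonds in the imaginary mode, B4-C1 makes up 50%. The blind forecast that the transition state would be central holds: the saddle point is central.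

Last come the energies. Unless something else is named, barriers are counted from the reactant at its lowest located minimum and given in free energy (harmonic, 1 M), in the gas phase, at ωB97M-V/def2-TZVP//B3LYP-D3(BJ)/def2-SVP.

The balance between the two ends comes to a reaction energy that comes to -0.3 kcal/mol between the reactant and the product, each at its lowest located minimum, in free energy (harmonic, 1 M) at ωB97M-V/def2-TZVP//B3LYP-D3(BJ)/def2-SVP in the gas phase.

Then the medium, with two continuum models for each of the two solvents. The barrier, counted from the reactant at its lowest located minimum, moves by 0.3 kcal/mol on the way from the gas phase into a conductor-like polarizable continuum model of toluene, at B3LYP-D3(BJ)/def2-SVP, in electronic energy: the two values count as about the same. The barrier, counted from the reactant at its lowest located minimum, moves by 0.1 kcal/mol on the way from the gas phase into the SMD (solvation model based on density) continuum model of toluene, at B3LYP-D3(BJ)/def2-SVP, in electronic energy: the two values count as about the same. The barrier, counted from the reactant at its lowest located minimum, moves by 0.5 kcal/mol on the way from the gas phase into a conductor-like polarizable continuum model of acetonitrile, at B3LYP-D3(BJ)/def2-SVP, in electronic energy: the two values count as about the same. The barrier, counted from the reactant at its lowest located minimum, moves by 0.5 kcal/mol on the way from the gas phase into the SMD (solvation model based on density) continuum model of acetonitrile, at B3LYP-D3(BJ)/def2-SVP, in electronic energy: the two values count as about the same.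

And the height of the climb itself, across the methods. Keeping the structures of the saddle point and of the minima on both sides as B3LYP-D3(BJ)/def2-SVP gave them, the barrier in free energy (harmonic, 1 M) above the reactant at its lowest located minimum in the gas phase is 13.5 kcal/mol at B3LYP-D3(BJ)/def2-SVP, 14.1 kcal/mol at B3LYP-D3(BJ)/6-31G(d), 14.6 kcal/mol at ωB97X-D/6-311+G(d,p), 14.1 kcal/mol at ωB97X-D/def2-TZVP and 13.6 kcal/mol at ωB97M-V/def2-TZVP. The blind forecast of 18.0 kcal/mol for the barrier in free energy (harmonic, 1 M) above the reactant at its lowest located minimum at ωB97M-V/def2-TZVP//B3LYP-D3(BJ)/def2-SVP in the gas phase proved 4.4 kcal/mol too high.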